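`O=[C:3]1[CH2:4][C@@:5](c2ccco2)(C(F)(F)F)[O:2]1>>O=[C:3]=[CH2:4].FC(F)(F)[C:5](c1ccco1)=[O:2]`

`CC(=O)OC[C@:5]1(C(F)(F)F)[CH2:4][C:3](=O)[O:2]1>>CC(=O)OC[C:5](C(F)(F)F)=[O:2].O=[C:3]=[CH2:4]`

The pair shown is made of two reactions of a single class: from left to right as drawn, a [2+2] cycloreversion of a beta-lactone to a ketene and a carbonyl compound each time.

One group is swapped between the two structures: a 2-furyl group on C5 in the 2-furyl member, an acetoxymethyl group on C5 in the acetoxymethyl member. Left-hand side, each time: a single molecule, a beta-lactone with a four-membered ring. The ring atoms are C3, C4, C5 and O2. Right-hand side, each time: two molecules, ketene and a carbonyl compound. Ketene holds C3 and C4 and is the identical molecule in both members; the carbonyl compound holds C5 and O2. Gone on the right: C4-C5 breaks and O2-C3 breaks. New on the right: C4-C3 rises to a double bond and C5-O2 rises to a double bond. The swapped group sits directly on C5, an atom whose bonds change, on both sides: on the ring carbon bonded to O2 and C4 in the lactone, on the carbonyl carbon in the carbonyl compound. In the 2-furyl member a carbon of the furan ring is the atom bonded to C5. In the acetoxymethyl member that atom is the methylene carbon, and the ester oxygen is bonded to that methylene carbon.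

Reactants and products keep their gas-phase structures, and the solvent model is applied to these in a single-point calculation; right-hand side less left-hand side, taken between the separate, relaxed molecules of the two sides: that is either member's reaction energy; which member has the lower, that is the more negative, reaction energy is said only for differences above 1.0 kcal/mol; the reaction energies compared are electronic ones, from the single level B3LYP-D3(BJ)/def2-SVP. For the reaction energy in the gas phase the calculation returns 29.3 kcal/mol for the 2-furyl member and 36.4 kcal/mol for the acetoxymethyl member; the difference comes to 7.1 kcal/mol, and the lower value belongs to the 2-furyl member. The reaction energies in a conductor-like polarizable continuum model of toluene are 28.9 kcal/mol (the 2-furyl member) and 36.0 kcal/mol (the acetoxymethyl member): the 2-furyl member is lower in reaction energy by 7.1 kcal/mol. Run the acetoxymethyl member's reaction forwards and the 2-furyl member's backwards, on paper: the energy of that exchange is the acetoxymethyl member's reaction energy less the 2-furyl member's. The shifts from the gas phase to the conductor-like model of toluene are -0.4 kcal/mol (the 2-furyl member) and -0.4 kcal/mol (the acetoxymethyl member); the difference is +7.1 kcal/mol both times: unchanged to the tenth. Within the class (170 counted pairs from 138 reactions), this change of medium shifts a reaction energy by 0.2 kcal/mol and the difference within a pair by 0.2 kcal/mol, median sizes; in eight pairs out of ten the difference changes by at most 0.5 kcal/mol; a lower member is named in the gas phase in 136 pairs; in the conductor-like model of toluene that member stays lower in 135, gives way in none, and the call is too close in 1; this pair is part of that count. For a pair of the class that was not counted, take the difference as it stands in the gas phase and use that value in the conductor-like model of toluene: eight pairs out of ten stay within 0.5 kcal/mol; of the 136 ranked pairs the ranking survives in 135; here the difference is no steadier than a single reaction energy, whose median shift is 0.2 kcal/mol against 0.2 kcal/mol; the 0.5 kcal/mol reflects how the differences scatter, not how accurate the continuum model is. The rule holds exactly here: the difference is the same to the tenth at both settings; the 2-furyl member stays the lower member, in the gas phase and in the conductor-like model of toluene.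

How often such an estimate holds was counted on some computed cases of the class; for further cases it may hold less often.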